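Let us write the step on the board and read it slowly: `Cl[C:3](/[CH:1]=[CH:5]/CCC[CH:4]=[CH2:6])=[CH2:7]>>Cl[C:3]1=[CH:1][C@H:5]2CCC[C@@H:4]2[CH2:6][CH2:7]1`. C3 carries the chlorine and is doubly bonded to the methylene end C7. Its other neighbour is C1, which is doubly bonded to C5. From C5 a chain of three methylene groups runs to C4, and C4 is doubly bonded to the methylene end C6. On the right we see that C5-C4 forms and C7-C6 forms. In the same step C1-C3 rises to a double bond, while C5-C1, C3-C7 and C4-C6 each drop to a single bond. The product as drawn has a five-membered ring fused to a six-membered ring.

The step drawn here, read from left to right, is an intramolecular Diels-Alder reaction.

What would we guess from the drawing alone? The forecaster reasoned that a plain terminal alkene should be a demanding partner for a simple diene. The forecaster judged that the tether would do little to lower the electronic barrier. It expected the chlorine on C3 to count only mildly. The forecaster argued that C5-C4 should lead C7-C6 because the bond closing the smaller ring should go ahead under a short tether. The forecaster pictured a single concerted process with no intermediate that would run in one stage. The forecaster concluded that the transition state should be central on the way from reactant to product.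

Now we walk along the path, and we need our conventions on the board. Here the level is B3LYP-D3(BJ)/def2-SVP in the gas phase, energies are told in electronic energy and a barrier is measured from the minimum at the reactant end of the path, save where something else is named. The bond orders are of Wiberg's kind, in the IAO basis and the charges are IAO charges.

Let us keep our eyes on C5-C4 and C7-C6. 3% of the way along the stretch of the path in which the bonds change, the electronic energy at B3LYP-D3(BJ)/def2-SVP in the gas phase lies 10.0 kcal/mol above the minimum at the reactant end of the path; C5-C4 measures 2.63 Å (bond order 0.06), C7-C6 measures 2.73 Å (0.06).

Where does the transition state lie? The transition state comes at 46% of the stretch of the path in which the bonds change. The blind forecast that the transition state would be central does not hold: the two forming bonds have made 36% of their change in bond order at the transition state, on average: by that measure (under 40% early, over 60% late) it is early; where it lies on the way, in per cent of the stretch, is another measure.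

How high is that saddle point? The calculation finds a 24.8 kcal/mol barrier in electronic energy above the minimum at the reactant end of the path at ωB97M-V/def2-TZVP//B3LYP-D3(BJ)/def2-SVP in the gas phase. Beside it we write a 20.2 kcal/mol barrier in electronic energy above the minimum at the reactant end of the path at B3LYP-D3(BJ)/def2-SVP in the gas phase. The blind forecast of 25.0 kcal/mol for the barrier in electronic energy above the minimum at the reactant end of the path at B3LYP-D3(BJ)/def2-SVP in the gas phase came out 4.8 kcal/mol too high.

Do C5-C4 and C7-C6 change together or one after the other? At the transition state, C7-C6 and C5-C4 are about equally far along. C5-C4 is half changed at 56% of the stretch of the path in which the bonds change, and C7-C6 is half changed at 53% of that stretch. As for the sequence of these two bonds, the blind forecast that C5-C4 would change before C7-C6 along the path stays open: the calculation does not settle it. The forecast that the path would run in one stage holds: along the path the bonds change in one stage.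

We turn once more to C5-C4 and C7-C6, on the far side of the saddle point. 98% of the way along the stretch of the path in which the bonds change, the electronic energy at B3LYP-D3(BJ)/def2-SVP in the gas phase lies 20.7 kcal/mol below the minimum at the reactant end of the path; C5-C4 measures 1.67 Å (bond order 0.91), C7-C6 measures 1.67 Å (0.95). At 98% of that stretch the path is not yet at its end: the energy there lies 16.4 kcal/mol above the minimum at the product end of the path. The calculation gives a -37.1 kcal/mol reaction energy in electronic energy between the minima at the two ends of the path at B3LYP-D3(BJ)/def2-SVP in the gas phase.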